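`C[N+:1](=[CH2:8])[CH2-:6].C[C:9]#[C:2]C(F)F`

A methyl group sits on N1 with the methylene ends C8 and C6 on either side of it in one molecule, and in the other a methyl group sits on C9 and a difluoromethyl group on C2, at the two ends of a triple bond: `C[N+:1](=[CH2:8])[CH2-:6].C[C:9]#[C:2]C(F)F>>C[N:1]1[CH2:8][C:9](C)=[C:2](C(F)F)[CH2:6]1`. The step drawn here, read from left to right, is a 1,3-dipolar cycloaddition of an azomethine ylide to an alkyne. The ylide `[CH2:8]=[N+:1]([CH2-:6])C` carries a formal positive charge on N1 and a formal negative charge on C6, and C8 is drawn double-bonded to N1. The alkyne `C[C:9]#[C:2]C(F)F` has a different group on each of its two carbons. Two bonds form: C8-C9 joins one methylene end to the methyl-bearing alkyne carbon, and C6-C2 joins the other methylene end to the carbon bearing the difluoromethyl group. C8-N1 drops to a single bond, and the triple bond C9-C2 becomes a double bond. The new ring in the product `CC1=C(C(F)F)CN(C)C1` has five atoms, one of them nitrogen, and carries no formal charges; its carbon-carbon double bond bears the methyl and difluoromethyl groups. Barriers from the complex of the two partners, in electronic energy, in the gas phase, on geometries optimised at B3LYP-D3(BJ)/def2-SVP. This step's barrier is 3.8 kcal/mol at M06-2X/def2-TZVP and 3.1 kcal/mol at ωB97M-V/def2-TZVP: it moves by -0.7 kcal/mol. Computed alike, 37 steps of its class show a median move of -0.3 kcal/mol; eight of ten moves range from -0.8 kcal/mol to -0.1 kcal/mol: this step lies inside that span. The class's median move, -0.3 kcal/mol, is slight, and the allowance is what counts; on a next step computed alike the M06-2X/def2-TZVP barrier and the class's median together estimate the barrier that ωB97M-V/def2-TZVP would give, allowance 0.5 kcal/mol: among the steps counted the allowance covered eight of ten or more. With nothing added this step's barriers at M06-2X/def2-TZVP and at ωB97M-V/def2-TZVP lie 0.7 kcal/mol apart; adding the median gives 3.5 kcal/mol and leaves 0.4 kcal/mol: within the allowance. The 37 steps counted do not include this step.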